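`COC(=O)[C:6](C(C)=O)=[N+:4]=[N-:9].C[C:5]#[C:8]c1ccco1`

Five atoms make up the ring in which the bonds change: C6, N4, N9, C8 and C5. The reaction as drawn is `COC(=O)[C:6](C(C)=O)=[N+:4]=[N-:9].C[C:5]#[C:8]c1ccco1>>COC(=O)[C@:6]1(C(C)=O)[N:4]=[N:9][C:8](c2ccco2)=[C:5]1C`. The step drawn here, read from left to right, is a 1,3-dipolar cycloaddition of a diazo compound to an alkyne. Partner A is `COC(=O)[C:6](=[N+:4]=[N-:9])C(C)=O`, which bears N4, C6 and N9, and partner B is `C[C:5]#[C:8]c1ccco1`, which bears C5 and C8.

Start with what the drawing tells a bench chemist. C6 is the carbon of the diazo unit, and it carries the ester group and the acetyl group. N4 is the middle nitrogen, with the formal plus charge, and N9 is the end nitrogen, with the formal minus charge. On the alkyne, C5 carries a methyl group and C8 carries the furan ring. Two new bonds have to form, C6-C5 and N9-C8, and they close the ring. C6-N4 drops to a single bond. The triple bond C5-C8 ends up as the ring double bond, and N4-N9 ends up as a double bond as well.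

How long are the two new bonds at the transition state, and how long are they in the finished ring? The optimised structure has C6-C5 at 2.31 Å and N9-C8 at 2.15 Å at the transition state. The product end of the path has C6-C5 at 1.50 Å at the product end of the path and N9-C8 at 1.43 Å.

How far has each one come? The bond orders are of Wiberg's kind, in the IAO basis and the charges are IAO charges, at B3LYP-D3(BJ)/def2-SVP. The calculation puts the new bonds at a bond order of 0.27 for C6-C5 at the transition state and a bond order of 0.32 for N9-C8. C6-C5 has covered 27% of the way to its product bond order, and N9-C8 has covered 30% of the way to its product bond order. At the transition state, N9-C8 and C6-C5 are about equally far along.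

How many stages does the path have, and where on it does this point lie? Along the path the bonds change in one stage, and the transition state is early.

Which pairing of filled and empty orbitals sits closer? The gap from the HOMO of partner A to the LUMO of partner B at B3LYP-D3(BJ)/def2-SVP, 6.5 eV, is larger than the gap from the HOMO of partner B to the LUMO of partner A at B3LYP-D3(BJ)/def2-SVP, 3.4 eV.

How high is the climb? The level is ωB97M-V/def2-TZVP//B3LYP-D3(BJ)/def2-SVP in the gas phase, the energies are given in electronic energy and a barrier is counted from the complex of the two partners, unless something else is named. The step needs a barrier of 28.8 kcal/mol in electronic energy above the complex of the two partners at ωB97M-V/def2-TZVP//B3LYP-D3(BJ)/def2-SVP in the gas phase.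

What does it cost to bend each partner into shape? The electronic distortion energy of partner B at B3LYP-D3(BJ)/def2-SVP in the gas phase, 13.7 kcal/mol, is smaller than that of partner A, 27.5 kcal/mol.

Where does the step end? The ring closes with a reaction energy of -38.3 kcal/mol in electronic energy between the minima at the two ends of the path at ωB97M-V/def2-TZVP//B3LYP-D3(BJ)/def2-SVP in the gas phase.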